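`CC(C)(C)[N:1]=[N+:4]=[N-:8].C[C:2]1=[CH:7]C1`

The bonds to make are N1-C2 and N8-C7, in this scheme: `CC(C)(C)[N:1]=[N+:4]=[N-:8].C[C:2]1=[CH:7]C1>>CC(C)(C)[N:1]1[N:4]=[N:8][C@@H:7]2C[C@:2]12C`. The step drawn here, read from left to right, is a 1,3-dipolar cycloaddition of an azide to an alkene.

The azide here is tert-butyl azide, a chain of three nitrogen atoms. N1 carries the tert-butyl group and is double-bonded to N4. N4 bears a formal plus charge and is double-bonded to N8, the open end of the chain, which bears a formal minus charge. The other partner is a methylcyclopropene, a three-membered carbon ring with its double bond between C2 and C7. C2 carries the methyl group and has no hydrogen, C7 carries one hydrogen, and the third ring carbon is a methylene joined to both of them.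

N1-C2 forms between the substituted end of the azide and the methyl-bearing carbon. N8-C7 forms between the open end of the azide and the carbon with the hydrogen. N1-N4 drops to a single bond, and C2-C7 drops to a single bond. The link between N4 and N8 is drawn double on both sides of the arrow, and the product is drawn with neither of the formal charges. At the saddle point the reacting atoms N1, N4, N8, C7 and C2 form a ring of five atoms.

New in the product is a five-membered ring of three nitrogens and two carbons, which shares the C2-C7 edge with the three-membered carbon ring. N1 now bears C2 as well as the tert-butyl group, C2 bears N1 as well as its methyl group, and C7 bears N8 as well as its hydrogen.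

Both barriers count from the separated molecules, at B3LYP-D3(BJ)/def2-SVP in the gas phase, with geometries and harmonic frequencies of that level; in this class two molecules meet at the saddle point. Added here is the change in zero-point energy, the energy that a molecule's vibrations keep even at absolute zero. 10.3 kcal/mol in electronic energy, 11.3 kcal/mol with zero-point energy: a correction of +1.0 kcal/mol. Four in five of 470 counted reactions of the class show a correction from +0.9 kcal/mol to +1.4 kcal/mol, median +1.1 kcal/mol. Among these reactions a correction of +1.1 kcal/mol brought the electronic barrier to the one with zero-point energy, within a margin of 0.3 kcal/mol, in at least four cases in five. This reaction's own sum, 11.4 kcal/mol, misses the computed 11.3 kcal/mol by 0.1 kcal/mol: inside the margin.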